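The forecaster saw the structures, the bonds that change, the level, the medium and what was asked. It saw no number of the calculation: no energy, no distance, no charge. Start where it started, with the drawing: `CC[C:7]#[N+:5][CH2-:8].C[Se][CH:3]=[CH2:2]>>CC[C:7]1=[N:5][CH2:8][C@H:3]([Se]C)[CH2:2]1`. As drawn, from left to right, this step is a 1,3-dipolar cycloaddition of a nitrile ylide to an alkene. Partner A is `[CH2-:8][N+:5]#[C:7]CC`, which bears N5, C7 and C8, and partner B is `[CH2:2]=[CH:3][Se]C`, which bears C2 and C3.

Reading the drawing: in partner A, N5 carries the formal plus charge and sits between C7 and C8. C8 is a methylene end with the formal minus charge, and C7 carries the ethyl group. In partner B, C3 carries selenium, which in turn carries a methyl group, and C2 is the bare methylene end of the double bond. Two new bonds form, C7-C2 and C8-C3, while C2-C3 drops to a single bond and C7-N5 drops from a triple to a double bond. The product, `CCC1=NC[C@H]([Se]C)C1`, is a five-membered ring holding one nitrogen.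

The forecaster reasoned that partner A would be a very electron-rich dipole with a high-lying occupied orbital. It thought the selenium lone pair of partner B would donate into the alkene and build up charge at C2. It reasoned that this donation would weaken the drive for charge transfer from dipole to alkene, so the barrier should sit a little above that of an unactivated alkene. The forecaster argued that the high reactivity of the dipole and a strongly exothermic reaction should still keep the barrier low. For the lengths, the forecaster expected the nucleophilic end C2 to pair with C7, which it took for the electrophilic carbon, probably wrongly, since in a simple nitrile ylide that carbon is usually the nucleophilic end. It reasoned that C7-C2 would then be the shorter of the two forming bonds; C8-C3 was expected to stay long. The forecaster concluded that a strongly exothermic step with a low barrier should have an early transition state.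

Now the calculation, and the first question is how high the step climbs. One convention comes before any energy: energies are given in electronic energy at ωB97M-V/def2-TZVP//B3LYP-D3(BJ)/def2-SVP in the gas phase and a barrier is counted from the separated molecules, unless something else is named. Partners A and B then face a barrier of 4.6 kcal/mol at ωB97M-V/def2-TZVP//B3LYP-D3(BJ)/def2-SVP in the gas phase, in electronic energy, above the separated molecules. The blind forecast of 9.0 kcal/mol for the barrier in electronic energy above the separated molecules at ωB97M-V/def2-TZVP//B3LYP-D3(BJ)/def2-SVP in the gas phase came out 4.4 kcal/mol too high. The step as a whole carries a reaction energy of -78.7 kcal/mol at ωB97M-V/def2-TZVP//B3LYP-D3(BJ)/def2-SVP in the gas phase, in electronic energy, between the separate, relaxed molecules of the two sides.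

Next question: how far apart do the reacting carbons stay at the saddle point? The optimised structure has a C7-C2 distance of 2.38 Å at the transition state. The forecast of 2.25 Å for C7-C2 came out 0.13 Å too short, which counts as a hit. The other forming bond shows a C8-C3 distance of 2.62 Å. The forecast of 2.60 Å for C8-C3 came out 0.02 Å too short, which counts as a hit. Side by side, C8-C3 at the transition state, 2.62 Å, is longer than C7-C2, 2.38 Å. The path ends with a C7-C2 distance of 1.52 Å at the product end of the path and a C8-C3 distance of 1.55 Å.

Next comes the electronic side of the saddle point, with one more convention: the charges are IAO charges and the bond orders are of Wiberg's kind, in the IAO basis, at B3LYP-D3(BJ)/def2-SVP. Inside the partners there stand a C2-C3 bond order of 1.71 at the transition state and a C8-N5 bond order of 1.46. Atom by atom, partner A holds -0.07 e on C7 at the reactant end of the path and 0.06 e on C7 at the transition state. Its methylene end holds -0.29 e on C8 at the reactant end of the path and -0.26 e on C8 at the transition state. On partner B, the terminal carbon holds -0.30 e on C2 at the reactant end of the path and -0.28 e on C2 at the transition state. The carbon with selenium holds -0.26 e on C3 at the reactant end of the path and -0.32 e on C3 at the transition state. Between the two molecules, partner A has given up 0.15 e of charge at the transition state, and partner B has taken up 0.15 e of charge at the transition state. The separate partners give the frontier orbitals for this traffic: the gap from the HOMO of partner B to the LUMO of partner A at B3LYP-D3(BJ)/def2-SVP, 5.6 eV, is larger than the gap from the HOMO of partner A to the LUMO of partner B at B3LYP-D3(BJ)/def2-SVP, 5.2 eV.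

Last question: how far have the new bonds come? The saddle point shows a C7-C2 bond order of 0.25 at the transition state and a C8-C3 bond order of 0.20. The pair has a synchronicity of 0.91 at the transition state, and at the transition state, C7-C2 and C8-C3 are about equally far along. C7-C2 stands at 25% of its change in bond order at the transition state, and C8-C3 stands at 20% of its change in bond order. On average the two forming bonds stand at 23% of their change in bond order. The blind forecast that the transition state would be early holds: the transition state is early.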